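`CC[N+:9](=[CH2:6])[C-:8](C#N)[C:2](C(F)(F)F)=[O:7]`

A: Start with the drawing. N9 carries a formal plus charge and three groups: an ethyl group, the methylene carbon C6 by a double bond, and C8. C8 carries the formal minus charge, a cyano group and the carbonyl carbon C2. That C2 bears a trifluoromethyl group and the carbonyl oxygen O7.

B: And the step as drawn?

A: It runs `CC[N+:9](=[CH2:6])[C-:8](C#N)[C:2](C(F)(F)F)=[O:7]>>CC[N:9]1[CH2:6][O:7][C:2](C(F)(F)F)=[C:8]1C#N`.

B: Which bonds change on the way across?

A: C6-O7 forms. C2-O7 drops to a single bond, C8-C2 rises to a double bond, and N9-C6 drops to a single bond. The product has a five-membered ring holding the nitrogen and the oxygen.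

A: As drawn, from left to right, this step is a ring closure of an acyl azomethine ylide to a 4-oxazoline.

B: How high is the saddle point between the two ends? One saddle point can be quoted as several barriers, so which number do we begin from?

A: The setting, unless another is named: electronic energy, ωB97M-V/def2-TZVP//B3LYP-D3(BJ)/def2-SVP, the gas phase, with a barrier measured from the reactant at its lowest located minimum. There the climb comes out as an 8.6 kcal/mol barrier in electronic energy above the reactant at its lowest located minimum at ωB97M-V/def2-TZVP//B3LYP-D3(BJ)/def2-SVP in the gas phase.

B: What comes next to that number?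

A: The calculation gives an 8.5 kcal/mol barrier in electronic energy with zero-point energy above the reactant at its lowest located minimum at ωB97M-V/def2-TZVP//B3LYP-D3(BJ)/def2-SVP in the gas phase.

B: And enthalpy?

A: Enthalpy brings an 8.0 kcal/mol barrier in enthalpy above the reactant at its lowest located minimum at ωB97M-V/def2-TZVP//B3LYP-D3(BJ)/def2-SVP in the gas phase.

B: Free energy?

A: The harmonic treatment yields an 8.8 kcal/mol barrier in free energy (harmonic, 1 atm) above the reactant at its lowest located minimum at ωB97M-V/def2-TZVP//B3LYP-D3(BJ)/def2-SVP in the gas phase.

B: What does the treatment of low modes after Grimme do with the soft vibrations?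

A: Each vibration's entropy lies between that of a harmonic oscillator and that of a free rotor, the softer the vibration the closer to the rotor, while zero-point energy and enthalpy stay harmonic. Here the calculation arrives at an 8.8 kcal/mol barrier in free energy (low modes after Grimme, 1 atm) above the reactant at its lowest located minimum at ωB97M-V/def2-TZVP//B3LYP-D3(BJ)/def2-SVP in the gas phase.

B: And the standard state?

A: The harmonic treatment comes to an 8.8 kcal/mol barrier in free energy (harmonic, 1 M) above the reactant at its lowest located minimum at ωB97M-V/def2-TZVP//B3LYP-D3(BJ)/def2-SVP in the gas phase. With the low modes after Grimme, the step has an 8.8 kcal/mol barrier in free energy (low modes after Grimme, 1 M) above the reactant at its lowest located minimum at ωB97M-V/def2-TZVP//B3LYP-D3(BJ)/def2-SVP in the gas phase.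

B: From where is all of this counted?

A: Up to here, from the reactant at its lowest located minimum. The minimum at the reactant end of the path is a starting point of its own. Counted from there, the saddle point lies at the top of an 8.7 kcal/mol barrier in electronic energy above the minimum at the reactant end of the path at ωB97M-V/def2-TZVP//B3LYP-D3(BJ)/def2-SVP in the gas phase.

B: Where does the step lead?

A: The step shows a -0.7 kcal/mol reaction energy in electronic energy between the minima at the two ends of the path at B3LYP-D3(BJ)/def2-SVP in the gas phase. It also has a -6.3 kcal/mol reaction energy in electronic energy between the minima at the two ends of the path at ωB97M-V/def2-TZVP//B3LYP-D3(BJ)/def2-SVP in the gas phase.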